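`CC(C)(C1CC1)[C:1]#[CH:6].C[S:7][OH:2]>>CC(C)(C1CC1)[C:1](=[CH2:6])[S@:7](C)=[O:2]`

`CC(C)(c1cccc(Cl)c1)[C:1]#[CH:6].C[S:7][OH:2]>>CC(C)(c1cccc(Cl)c1)[C:1](=[CH2:6])[S@@:7](C)=[O:2]`

The two reactions drawn here belong to one class: read from left to right, each is a syn addition of a sulfenic acid to an alkyne over five centres, giving the vinyl sulfoxide.

What stays the same in both reactions is the sulfenic acid and the reacting end of the alkyne. The acid is the small partner: a sulfur, S7, carrying a methyl group and an oxygen, O2, with the hydrogen H2 on O2. The alkyne is terminal. C6 carries its own hydrogen, and C1, the inner alkyne carbon, is bonded to a quaternary carbon bearing two methyl groups.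

In the cyclopropyl member and the 3-chlorophenyl member alike, the bond changes are these. O2-H2 breaks, and H2 moves to the terminal carbon, where C6-H2 forms. S7 attaches to the inner carbon, where C1-S7 forms. C6-C1, a triple bond in the alkyne, drops to a double bond. O2 stays on S7 and ends up as the sulfoxide oxygen, with S7-O2 rising from a single to a double bond.

The one group that is changed is the third substituent on the quaternary carbon. The cyclopropyl member has a saturated ring of three carbons there. The 3-chlorophenyl member has a benzene ring with a chlorine in the meta position. This group stands on no reacting atom: the quaternary carbon lies between it and C1.

Each product is a vinyl sulfoxide with a methylene end at C6. C1 carries the sulfoxide sulfur S7 and the quaternary carbon, with its two methyl groups and the member's ring.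

All barriers here are electronic energies from one level, B3LYP-D3(BJ)/def2-SVP; the energies in both media rest on the geometries optimised in the gas phase; a gap is called only where it is larger than 1.0 kcal/mol; both members' barriers are counted from the separated molecules.

For the cyclopropyl member the barrier in the gas phase is 7.4 kcal/mol, for the 3-chlorophenyl member it is 3.2 kcal/mol: the two lie 4.2 kcal/mol apart, and the 3-chlorophenyl member has the lower barrier.

In a conductor-like polarizable continuum model of acetonitrile one finds a barrier of 10.1 kcal/mol for the cyclopropyl member and of 6.5 kcal/mol for the 3-chlorophenyl member; the 3-chlorophenyl member's is the lower by 3.6 kcal/mol.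

The change from the gas phase to the conductor-like model of acetonitrile moves the cyclopropyl member's barrier by +2.7 kcal/mol and the 3-chlorophenyl member's by +3.3 kcal/mol; with its sign, as the 3-chlorophenyl member's barrier less the cyclopropyl member's, the gap reads -4.2 kcal/mol and then -3.6 kcal/mol: a move of 0.6 kcal/mol.

Across 212 counted pairs of 169 reactions in this class, a gap moves by 0.3 kcal/mol in the median where a barrier moves by 2.8 kcal/mol (sizes alone), and by 0.8 kcal/mol or less in eight pairs of ten; among the 99 pairs with a called gap in the gas phase the order is the same in the conductor-like model of acetonitrile for 84, the other way round for none and too close to call for 15; the count takes in this pair too.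

Turning to a further pair of the class, the gap in the conductor-like model of acetonitrile is usually found within 0.8 kcal/mol of the gap in the gas phase; the barriers themselves move at least twice as far: 2.8 kcal/mol in the median against 0.3 kcal/mol; what is counted is what the change of medium does to a pair's gap, not the error of the continuum model.

With 0.6 kcal/mol, the move of this pair's gap lies within the allowance of 0.8 kcal/mol; the pair's order holds: the 3-chlorophenyl member has the lower barrier in the gas phase and in the conductor-like model of acetonitrile.

How often such an estimate holds was counted on some computed cases of the class; for further cases it may hold less often.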